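`CC[N+:9](=[CH2:8])[C-:3](C#N)[C:7](C(F)(F)F)=[O:4]`

The bond that has to be made is C8-O4, and as a synthetic chemist I read it straight off the drawing: `CC[N+:9](=[CH2:8])[C-:3](C#N)[C:7](C(F)(F)F)=[O:4]>>CC[N:9]1[CH2:8][O:4][C:7](C(F)(F)F)=[C:3]1C#N`. Nothing on that drawing comes apart outright. As drawn, C7-O4 drops to a single bond, N9-C8 drops to a single bond, and C3-C7 rises to a double bond. On the left, N9 carries the formal plus charge and the ethyl group, while C3 carries the formal minus charge and the cyano group. C7 holds the trifluoromethyl group and the carbonyl oxygen O4, and C8 is the methylene end on N9. O4 bonds to C8, so a ring closes. On the right, the ring has five members, N9, C8, O4, C7 and C3, and the formal charges are gone.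

As drawn, from left to right, this step is a ring closure of an acyl azomethine ylide to a 4-oxazoline.

The calculation located the saddle point and the minima on both sides at B3LYP-D3(BJ)/def2-SVP, and each other level in this account is a single point on those geometries. Two things are open for anyone planning around this step. How high is the barrier? And how far do that number and the reaction energy differ from level to level?

Energies are given in electronic energy at B3LYP-D3(BJ)/def2-SVP in the gas phase and a barrier is counted from the reactant at its lowest located minimum, unless something else is named. Getting from the left-hand structure to the saddle point takes a 10.2 kcal/mol barrier at B3LYP-D3(BJ)/def2-SVP in the gas phase, in electronic energy, above the reactant at its lowest located minimum. Across the whole step, the calculation gives a reaction energy of -0.7 kcal/mol at B3LYP-D3(BJ)/def2-SVP in the gas phase, in electronic energy, between the reactant and the product, each at its lowest located minimum. Those two numbers are the reference for everything below.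

Now the other levels, one name at a time, starting with M06-2X/6-311+G(d,p). That single point brings an 11.4 kcal/mol barrier at M06-2X/6-311+G(d,p)//B3LYP-D3(BJ)/def2-SVP in the gas phase, in electronic energy, above the reactant at its lowest located minimum. For the whole step it brings a reaction energy of -4.2 kcal/mol at M06-2X/6-311+G(d,p)//B3LYP-D3(BJ)/def2-SVP in the gas phase, in electronic energy, between the reactant and the product, each at its lowest located minimum. With B3LYP-D3(BJ)/def2-SVP as the reference, M06-2X/6-311+G(d,p)//B3LYP-D3(BJ)/def2-SVP gives a barrier, counted from the reactant at its lowest located minimum, that is 1.2 kcal/mol higher, in electronic energy in the gas phase.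

Keeping the basis set and taking another method leads to ωB97X-D/6-311+G(d,p). Here the step needs a 9.5 kcal/mol barrier at ωB97X-D/6-311+G(d,p)//B3LYP-D3(BJ)/def2-SVP in the gas phase, in electronic energy, above the reactant at its lowest located minimum. The balance between the two ends comes out as a reaction energy of -4.5 kcal/mol at ωB97X-D/6-311+G(d,p)//B3LYP-D3(BJ)/def2-SVP in the gas phase, in electronic energy, between the reactant and the product, each at its lowest located minimum. With B3LYP-D3(BJ)/def2-SVP as the reference, ωB97X-D/6-311+G(d,p)//B3LYP-D3(BJ)/def2-SVP moves the barrier, counted from the reactant at its lowest located minimum, by no more than 0.7 kcal/mol, in electronic energy in the gas phase: the two values count as about the same.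

Then comes a new basis set under the same method name, ωB97X-D/def2-TZVP. This single point yields a 9.5 kcal/mol barrier at ωB97X-D/def2-TZVP//B3LYP-D3(BJ)/def2-SVP in the gas phase, in electronic energy, above the reactant at its lowest located minimum. Its figure for the two ends is a reaction energy of -5.2 kcal/mol at ωB97X-D/def2-TZVP//B3LYP-D3(BJ)/def2-SVP in the gas phase, in electronic energy, between the reactant and the product, each at its lowest located minimum. With B3LYP-D3(BJ)/def2-SVP as the reference, ωB97X-D/def2-TZVP//B3LYP-D3(BJ)/def2-SVP moves the barrier, counted from the reactant at its lowest located minimum, by no more than 0.7 kcal/mol, in electronic energy in the gas phase: the two values count as about the same.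

Staying with that basis set, the remaining level is ωB97M-V/def2-TZVP. The step there costs an 8.6 kcal/mol barrier at ωB97M-V/def2-TZVP//B3LYP-D3(BJ)/def2-SVP in the gas phase, in electronic energy, above the reactant at its lowest located minimum. For the two ends, the calculation has a reaction energy of -6.3 kcal/mol at ωB97M-V/def2-TZVP//B3LYP-D3(BJ)/def2-SVP in the gas phase, in electronic energy, between the reactant and the product, each at its lowest located minimum. With B3LYP-D3(BJ)/def2-SVP as the reference, ωB97M-V/def2-TZVP//B3LYP-D3(BJ)/def2-SVP gives a barrier, counted from the reactant at its lowest located minimum, that is 1.6 kcal/mol lower, in electronic energy in the gas phase.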